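Question: what does this step do at its labelled atoms, and where does it stand in its class?

Read from the drawing `COc1ccccc1[C:3](=[CH2:4])[CH2:6][S@+:5](C)[CH2-:8]>>COc1ccccc1[C:3]([CH2:4][CH2:8][S:5]C)=[CH2:6]`, C3 carries an aryl ring with a methoxy group on the ring carbon next to the point of attachment, a methylene end C4 joined by a double bond, and the methylene C6, which links C3 to the sulfur S5. Besides C6, S5 bears a methyl group and the methylene C8; S5 has a formal positive charge and C8 a formal negative charge.

As drawn, from left to right, this step is a [2,3]-sigmatropic rearrangement of an allylic sulfonium or ammonium ylide.

The reactant is one overall neutral molecule with its two opposite formal charges on neighbouring atoms, and S5 is drawn with a defined configuration. The product is a neutral thioether with no formal charge and no defined configuration at S5: this sulfur is joined to a methyl group and to C8, and the chain C8, C4 leads to C3, which carries the aryl ring and the methylene end C6. New on the product side is C4-C8, a carbon-carbon bond between two methylene carbons that share no bond in the reactant. Gone is C6-S5, the bond that ties the allyl unit to sulfur. C3-C6 rises to a double bond, and C4-C3 drops to a single bond.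

The comparison is of electronic energies in the gas phase; the geometries come from B3LYP-D3(BJ)/def2-SVP and stay the same at both levels; a reaction energy is the difference between the reactant and the product, each at its lowest located minimum. For this step the calculation gives a reaction energy of -54.9 kcal/mol at B3LYP-D3(BJ)/def2-SVP and of -48.7 kcal/mol at B3LYP-D3(BJ)/def2-TZVP; the shift is +6.2 kcal/mol. Over 67 counted steps of this class, the same change of level shifts the reaction energy by +5.5 kcal/mol in the median, by +1.5 kcal/mol to +6.6 kcal/mol in eight of ten; this step is among those counted and lies inside that span. As to a further step of the class, add 5.5 kcal/mol to the value at B3LYP-D3(BJ)/def2-SVP, and the result estimates that step's reaction energy at B3LYP-D3(BJ)/def2-TZVP, allowing 4.0 kcal/mol, that span's farthest reach from its median; the margin is on the shift between the two levels alone, not on how accurate either level is; 4.0 kcal/mol of margin on a median of 5.5 kcal/mol is more than half: what carries to a further step is the direction of the shift more than its size. For this step the rule yields -54.9 kcal/mol plus 5.5 kcal/mol, that is -49.4 kcal/mol, against -48.7 kcal/mol at B3LYP-D3(BJ)/def2-TZVP, 0.7 kcal/mol away, inside the margin; without the median shift the two values lie 6.2 kcal/mol apart.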